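I start with the bonds in `Clc1ccc([CH:5]=[N+:3]=[N-:2])cc1.CCOC[C:6]#[CH:4]>>CCOC[C:6]1=[CH:4][N:2]=[N:3][C@H:5]1c1ccc(Cl)cc1`. C5-C6 forms and N2-C4 forms. C5-N3 drops to a single bond. The triple bond C6-C4 becomes a double bond. Nothing else in the drawing has to break. C5 carries the chlorophenyl group, C6 carries the ethoxymethyl chain, and C4 carries its hydrogen. The step drawn here, read from left to right, is a 1,3-dipolar cycloaddition of a diazo compound to an alkyne. At the saddle point the reacting atoms form a ring of five atoms.

The saddle point and the minima on both sides were optimised at B3LYP-D3(BJ)/def2-SVP. That gives me one set of structures. How high is the barrier on them? What does each further level give as a single point on those structures? I take these questions one at a time.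

I need a reference energy now. Here the level is B3LYP-D3(BJ)/def2-SVP in the gas phase, energies are told in electronic energy and a barrier is measured from the separated molecules, save where something else is named. The geometry's own level gives a 9.4 kcal/mol barrier above the separated molecules, in electronic energy at B3LYP-D3(BJ)/def2-SVP in the gas phase. I keep the structures and take the single points. The calculation brings a 19.0 kcal/mol barrier above the separated molecules, in electronic energy at B3LYP/def2-SVP//B3LYP-D3(BJ)/def2-SVP in the gas phase. My next single point yields a 7.8 kcal/mol barrier above the separated molecules, in electronic energy at B3LYP-D3(BJ)/6-31G(d)//B3LYP-D3(BJ)/def2-SVP in the gas phase. I then turn to a new name and find a 9.0 kcal/mol barrier above the separated molecules, in electronic energy at PBE0-D3(BJ)/def2-SVP//B3LYP-D3(BJ)/def2-SVP in the gas phase. Keeping that name and taking a new basis set, I get a 12.2 kcal/mol barrier above the separated molecules, in electronic energy at PBE0-D3(BJ)/def2-TZVP//B3LYP-D3(BJ)/def2-SVP in the gas phase. I close the barriers with a 16.3 kcal/mol barrier above the separated molecules, in electronic energy at ωB97X-D/def2-TZVP//B3LYP-D3(BJ)/def2-SVP in the gas phase.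

Now the far end of the path. Which reaction energy goes with each level? My reference is a -51.5 kcal/mol reaction energy between the separate, relaxed molecules of the two sides, in electronic energy at B3LYP-D3(BJ)/def2-SVP in the gas phase. Beside it I write a -42.8 kcal/mol reaction energy between the separate, relaxed molecules of the two sides, in electronic energy at B3LYP/def2-SVP//B3LYP-D3(BJ)/def2-SVP in the gas phase. The next entry is a -55.5 kcal/mol reaction energy between the separate, relaxed molecules of the two sides, in electronic energy at B3LYP-D3(BJ)/6-31G(d)//B3LYP-D3(BJ)/def2-SVP in the gas phase. Then comes a -60.0 kcal/mol reaction energy between the separate, relaxed molecules of the two sides, in electronic energy at PBE0-D3(BJ)/def2-SVP//B3LYP-D3(BJ)/def2-SVP in the gas phase. After that I note a -55.3 kcal/mol reaction energy between the separate, relaxed molecules of the two sides, in electronic energy at PBE0-D3(BJ)/def2-TZVP//B3LYP-D3(BJ)/def2-SVP in the gas phase. I finish this set with a -52.3 kcal/mol reaction energy between the separate, relaxed molecules of the two sides, in electronic energy at ωB97X-D/def2-TZVP//B3LYP-D3(BJ)/def2-SVP in the gas phase.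

Back to the barriers. How far does each one stand from the reference? I keep the same order. For the opening single point, from B3LYP-D3(BJ)/def2-SVP to B3LYP/def2-SVP//B3LYP-D3(BJ)/def2-SVP the barrier, counted from the separated molecules, rises by 9.6 kcal/mol; both barriers are in electronic energy in the gas phase. For the second, from B3LYP-D3(BJ)/def2-SVP to B3LYP-D3(BJ)/6-31G(d)//B3LYP-D3(BJ)/def2-SVP the barrier, counted from the separated molecules, falls by 1.6 kcal/mol; both barriers are in electronic energy in the gas phase. For the third, from B3LYP-D3(BJ)/def2-SVP to PBE0-D3(BJ)/def2-SVP//B3LYP-D3(BJ)/def2-SVP the barrier, counted from the separated molecules, moves by 0.4 kcal/mol: the two values count as about the same; both barriers are in electronic energy in the gas phase. For the fourth, from B3LYP-D3(BJ)/def2-SVP to PBE0-D3(BJ)/def2-TZVP//B3LYP-D3(BJ)/def2-SVP the barrier, counted from the separated molecules, rises by 2.8 kcal/mol; both barriers are in electronic energy in the gas phase. For the fifth, from B3LYP-D3(BJ)/def2-SVP to ωB97X-D/def2-TZVP//B3LYP-D3(BJ)/def2-SVP the barrier, counted from the separated molecules, rises by 6.9 kcal/mol; both barriers are in electronic energy in the gas phase.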